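A: Two bonds are at stake in `CO/[CH:3]=[CH:8]\[CH2:5][O:1][C:4]#[N:9]>>CO[C@@H:3]([CH:8]=[CH2:5])[N:9]=[C:4]=[O:1]`: N9-C3 forms and O1-C5 breaks.

B: What else changes in the drawing?

A: C8-C3 drops to a single bond, C5-C8 rises to a double bond and C4-O1 rises to a double bond. N9-C4 is drawn triple on the left and double on the right. The methoxy group stays on C3.

B: And the class of the step?

A: As drawn, from left to right, this step is a [3,3]-sigmatropic rearrangement of an allylic cyanate or thiocyanate to an isocyanate or isothiocyanate.

B: Where do the structures on the path come from?

A: The saddle point and the minima on both sides were optimised at B3LYP-D3(BJ)/def2-SVP in the gas phase. At that saddle point the reacting atoms form a ring of six atoms. Every other level is a single point on those geometries.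

B: Then two questions are open. How high is the barrier at each level, and how far does each number stand from the one at the geometry's own level?

A: For the energies, unless something else is named, an energy here is an electronic energy at B3LYP-D3(BJ)/def2-SVP in the gas phase and a barrier is counted from the reactant at its lowest located minimum. The geometry's own level gives a barrier of 8.9 kcal/mol at B3LYP-D3(BJ)/def2-SVP in the gas phase, in electronic energy, above the reactant at its lowest located minimum.

B: Now the other levels, one functional after another.

A: The calculation yields a barrier of 9.3 kcal/mol at B3LYP/6-31G(d)//B3LYP-D3(BJ)/def2-SVP in the gas phase, in electronic energy, above the reactant at its lowest located minimum. Beside it stands a barrier of 8.0 kcal/mol at B3LYP-D3(BJ)/6-31G(d)//B3LYP-D3(BJ)/def2-SVP in the gas phase, in electronic energy, above the reactant at its lowest located minimum.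

B: And the next functional?

A: Here we have a barrier of 16.2 kcal/mol at M06-2X/6-31G(d)//B3LYP-D3(BJ)/def2-SVP in the gas phase, in electronic energy, above the reactant at its lowest located minimum.

B: Two levels remain.

A: One carries a barrier of 9.9 kcal/mol at PBE0-D3(BJ)/def2-TZVP//B3LYP-D3(BJ)/def2-SVP in the gas phase, in electronic energy, above the reactant at its lowest located minimum. The other carries a barrier of 11.6 kcal/mol at ωB97X-D/6-311+G(d,p)//B3LYP-D3(BJ)/def2-SVP in the gas phase, in electronic energy, above the reactant at its lowest located minimum.

B: What separates reactant and product, in the same order of levels?

A: The list opens with a reaction energy of -26.7 kcal/mol at B3LYP-D3(BJ)/def2-SVP in the gas phase, in electronic energy, between the reactant and the product, each at its lowest located minimum. Next comes a reaction energy of -24.8 kcal/mol at B3LYP/6-31G(d)//B3LYP-D3(BJ)/def2-SVP in the gas phase, in electronic energy, between the reactant and the product, each at its lowest located minimum. Then there is a reaction energy of -24.3 kcal/mol at B3LYP-D3(BJ)/6-31G(d)//B3LYP-D3(BJ)/def2-SVP in the gas phase, in electronic energy, between the reactant and the product, each at its lowest located minimum. The following entry is a reaction energy of -22.3 kcal/mol at M06-2X/6-31G(d)//B3LYP-D3(BJ)/def2-SVP in the gas phase, in electronic energy, between the reactant and the product, each at its lowest located minimum. After it stands a reaction energy of -27.0 kcal/mol at PBE0-D3(BJ)/def2-TZVP//B3LYP-D3(BJ)/def2-SVP in the gas phase, in electronic energy, between the reactant and the product, each at its lowest located minimum. The list closes with a reaction energy of -26.6 kcal/mol at ωB97X-D/6-311+G(d,p)//B3LYP-D3(BJ)/def2-SVP in the gas phase, in electronic energy, between the reactant and the product, each at its lowest located minimum.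

B: Back to the second question, then, and to the barriers. How far off is the opening level of the other set?

A: With B3LYP-D3(BJ)/def2-SVP as the reference, B3LYP/6-31G(d)//B3LYP-D3(BJ)/def2-SVP moves the barrier, counted from the reactant at its lowest located minimum, by no more than 0.4 kcal/mol, in electronic energy in the gas phase: the two values count as about the same.

B: And the level beside it?

A: With B3LYP-D3(BJ)/def2-SVP as the reference, B3LYP-D3(BJ)/6-31G(d)//B3LYP-D3(BJ)/def2-SVP moves the barrier, counted from the reactant at its lowest located minimum, by no more than 0.9 kcal/mol, in electronic energy in the gas phase: the two values count as about the same.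

B: The next functional?

A: With B3LYP-D3(BJ)/def2-SVP as the reference, M06-2X/6-31G(d)//B3LYP-D3(BJ)/def2-SVP gives a barrier, counted from the reactant at its lowest located minimum, that is 7.3 kcal/mol higher, in electronic energy in the gas phase.

B: And the level with the triple-zeta name at the end of the list?

A: With B3LYP-D3(BJ)/def2-SVP as the reference, ωB97X-D/6-311+G(d,p)//B3LYP-D3(BJ)/def2-SVP gives a barrier, counted from the reactant at its lowest located minimum, that is 2.7 kcal/mol higher, in electronic energy in the gas phase.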